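I start where the forecaster started. It saw the structures, the bonds that change, the level, the medium and what was asked. It saw no number of the calculation. I look at what it saw.

The drawn step is `c1coc([S@@:9]([S:6][CH3:1])=[O:2])n1>>[CH2:1]=[S:6].c1coc([S:9][OH:2])n1`. The step drawn here, read from left to right, is a syn elimination of a thiosulfinate over five centres, giving a thiocarbonyl compound and a sulfenic acid.

I read the left side atom by atom. C1 is the methyl carbon, and it carries H1. C1 is bonded to S6. S6 is bonded to S9. S9 carries O2 and the oxazole ring, at the ring carbon between the ring oxygen and the ring nitrogen. Now I walk from H1 through C1, S6 and S9 to O2. That walk covers five atoms, so a ring can close.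

I write down the changes. H1-C1 breaks. H1-O2 forms. S6-S9 breaks. C1-S6 rises to a double bond, and S9-O2 drops to a single bond. The right side is a thiocarbonyl compound and a sulfenic acid that still carries the oxazole ring.

Now the forecaster's reasoning, in its own order. The forecaster reasoned that a sulfur-sulfur bond would stretch easily. It thought the oxazole ring would make S9 a good leaving partner. It also thought that the same ring would make O2 slightly less basic. The forecaster judged that the methyl hydrogen would be a normal, unactivated one. It expected the thiocarbonyl compound to be a high-energy product. The forecaster reasoned that easy sulfur-sulfur cleavage would be set against an unactivated hydrogen transfer. From that balance it guessed a figure for the barrier. The forecaster pictured the hydrogen as roughly shared between carbon and oxygen. It expected a clearly stretched S6-S9 bond, and it guessed a length for that bond and for H1-O2. It expected a central transition state.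

Now I turn to the calculation, and I take the energy next. The level is ωB97M-V/def2-TZVP//B3LYP-D3(BJ)/def2-SVP in the gas phase, the energies are given in electronic energy and a barrier is counted from the reactant at its lowest located minimum, unless something else is named. For the two sides of the step the calculation places a reaction energy that comes to 19.9 kcal/mol between the separate, relaxed molecules of the two sides, in electronic energy at ωB97M-V/def2-TZVP//B3LYP-D3(BJ)/def2-SVP in the gas phase.

Next comes the climb itself. One set of structures, the saddle point and the minima on both sides as optimised at B3LYP-D3(BJ)/def2-SVP, gives a barrier in electronic energy above the reactant at its lowest located minimum in the gas phase of 15.9 kcal/mol at B3LYP-D3(BJ)/def2-SVP, 25.6 kcal/mol at M06-2X/def2-TZVP, 22.2 kcal/mol at ωB97X-D/6-311+G(d,p), 19.2 kcal/mol at ωB97X-D/def2-SVP and 27.7 kcal/mol at ωB97M-V/def2-TZVP. The blind forecast of 28.0 kcal/mol for the barrier in electronic energy above the reactant at its lowest located minimum at ωB97M-V/def2-TZVP//B3LYP-D3(BJ)/def2-SVP in the gas phase came out 0.3 kcal/mol too high, which counts as a hit.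

I move to the geometry and begin with the hydrogen. On the carbon side the path runs from an H1-C1 distance of 1.10 Å at the reactant end of the path to an H1-C1 distance of 1.38 Å at the transition state. On the oxygen side the optimised saddle point has an H1-O2 distance of 1.22 Å. The forecast of 1.30 Å for H1-O2 came out 0.08 Å too long, which counts as a hit. The path ends with an H1-O2 distance of 0.98 Å at the product end of the path.

Now the bond between the two sulfur atoms. Here the path runs from an S6-S9 distance of 2.22 Å at the reactant end of the path to an S6-S9 distance of 2.61 Å at the transition state. The forecast of 2.65 Å for S6-S9 came out 0.04 Å too long, which counts as a hit.

The dihedral along the ring is my next stop. The optimised structure has an angle H1-C1-S6-S9 of 4° at the transition state.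

I want the electrons next. By bond order is meant the Wiberg bond order in the IAO basis, by charge the IAO charge, at B3LYP-D3(BJ)/def2-SVP. The drawn changes appear as a bond order of 0.45 for H1-O2 at the transition state, a bond order of 0.43 for H1-C1 and a bond order of 0.38 for S6-S9. Along the ring I also read a bond order of 1.41 for C1-S6 and a bond order of 1.11 for S9-O2.

Then the charges, atom by atom. The sulfinyl sulfur goes from 0.99 e on S9 at the reactant end of the path to 0.73 e on S9 at the transition state. The oxygen goes from -0.78 e on O2 at the reactant end of the path to -0.63 e on O2 at the transition state. The moving hydrogen goes from 0.17 e on H1 at the reactant end of the path to 0.25 e on H1 at the transition state.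

What does the path look like as a whole? Along the path the bonds change in one stage. Along the path H1-C1 and H1-O2 change together.

How far has each bond come at the saddle point? H1-O2 stands at 54% of its change in bond order at the transition state, H1-C1 stands at 56% of its change in bond order and S6-S9 stands at 52% of its change in bond order. The three forming and breaking bonds have made 54% of their change in bond order on average. At the transition state, H1-O2, H1-C1 and S6-S9 are about equally far along. The blind forecast that the transition state would be central holds: this is a central transition state.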